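`CCC(=O)C[c:9]1[n:7][n:5][n:4](C)[n:1]1`

Look at the ring with me. It holds five atoms, four nitrogens and one carbon. The carbon, C9, carries the side chain: a methylene group, then a ketone carbonyl, then an ethyl group. C9 has N1 on one side and N7 on the other. A methyl group sits on N4, which is bonded to N1 and N5, and N5 is bonded to N7. So only C9 and N4 carry a substituent; N1, N5 and N7 carry none. Here is the step as drawn: `CCC(=O)C[c:9]1[n:7][n:5][n:4](C)[n:1]1>>CCC(=O)C[C:9]#[N+:1][N-:4]C.[N:7]#[N:5]`. As drawn, from left to right, this step is a loss of dinitrogen from a 2,5-disubstituted tetrazole to a nitrile imine.

What has to break? You can read that off the two sides. C9-N7 breaks and N4-N5 breaks, so two bonds go and the ring comes apart into two molecules. Each of these bonds has one end on a ring atom with a substituent: C9-N7 at C9, N4-N5 at N4. N5 and N7 leave as one molecule, `[N:7]#[N:5]`. N1 is the one ring atom that stays bonded to both C9 and N4, and what remains is an open chain, `CCC(=O)C[C:9]#[N+:1][N-:4]C`. On the right, C9-N1 and N5-N7 are both drawn as triple bonds, and the chain carries a positive formal charge on N1 and a negative one on N4.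

So what is open? Where along the path does the transition state lie? How high is the barrier? How does the product end compare with the reactant end? And do the two breaking bonds change together or one after the other?

We need two conventions for the numbers. For the energies, unless something else is named, an energy here is an electronic energy at B3LYP-D3(BJ)/def2-SVP in the gas phase, and a barrier is counted from the minimum at the reactant end of the path. For the bonds, the bond orders are of Wiberg's kind, in the IAO basis.

Now walk along the path. Put your eye on C9-N7 and N4-N5 in the ring. At 2% of the stretch of the path in which the bonds change the electronic energy at B3LYP-D3(BJ)/def2-SVP in the gas phase is 10.1 kcal/mol above the minimum at the reactant end of the path, with C9-N7 at 1.37 Å (bond order 1.29), N4-N5 at 1.44 Å (1.18).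

Next, go to the top of the climb. Where is it? The transition state comes at 57% of the stretch of the path in which the bonds change. How would you classify that position? Judged by how far the bond changes have come, the transition state is late. Now look at the same two bonds at the saddle point. At 57% of the stretch of the path in which the bonds change the electronic energy at B3LYP-D3(BJ)/def2-SVP in the gas phase is 44.2 kcal/mol above the minimum at the reactant end of the path, with C9-N7 at 1.81 Å (bond order 0.52), N4-N5 at 2.15 Å (0.34). At 57% of that stretch the path is not yet at its end: the energy there lies 19.7 kcal/mol above the minimum at the product end of the path. For the whole step, the calculation gives a 24.5 kcal/mol reaction energy in electronic energy between the minima at the two ends of the path at B3LYP-D3(BJ)/def2-SVP in the gas phase.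

And how high is the barrier? The path's own barrier is a 44.2 kcal/mol barrier in electronic energy above the minimum at the reactant end of the path at B3LYP-D3(BJ)/def2-SVP in the gas phase, and beside it stands a 51.5 kcal/mol barrier in electronic energy above the minimum at the reactant end of the path at ωB97M-V/def2-TZVP//B3LYP-D3(BJ)/def2-SVP in the gas phase.

How many stages does the path have? The path has a single stage.

That leaves the last question. Do C9-N7 and N4-N5 change together or one after the other? C9-N7 reaches half of its change at 50% of the stretch of the path in which the bonds change, and N4-N5 reaches half of its change at 32% of that stretch.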